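The moving part is the link between a carbonyl carbon and a ring nitrogen. Molecule A, `C[C@H:1]1Cn2c(C(F)(F)F)nnc2[CH2:5][N:2]1[C:3]([c:4]1cccc(C(F)(F)c2n[nH]c(=O)c3c2CCCC3)c1)=[O:6]`, holds this link as C3-N2, and molecule B, `Clc1ccc(C2=C[CH2:10][N:7]([C:8](=[O:9])[CH2:11]C(c3ccccc3)c3ccccc3)[CH2:12]C2)cc1`, holds it as C8-N7. Each shows a turn around the carbon-nitrogen bond in a tertiary amide.

The two drawings share the core of that unit: the carbonyl carbon bears one oxygen, O6 or O9, and the nitrogen belongs to a six-membered ring, with two ring carbons as its flanks, C1 and C5 in molecule A, C12 and C10 in molecule B. They part at the flanks and at the third bond of the carbonyl carbon. In molecule A, C1 carries a methyl group and C5 is a methylene bonded to a fused triazole ring bearing a trifluoromethyl group, while C4 belongs to a benzene ring that leads through a difluoromethylene bridge to a bicyclic lactam. In molecule B, C12 and C10 are both methylene groups, C10 lying next to the ring's carbon-carbon double bond, which carries a chlorophenyl group, and C8 is bonded to the methylene C11, which bears a diphenylmethyl group. Each ring has two unlike flanks, and the forms at the two ends of the motion are told apart by the flank that faces the oxygen. The geometries and energies were obtained with the neural network potential OrbMol v2.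

Molecule A comes first. C1 and C5 of molecule A trade places: C1 is on the side of O6 at the start, C5 at the end. At the transition state C3-N2 of molecule A comes to 1.44 Å; it is 1.38 Å at the start and 1.38 Å at the end. A turn about C3-C4 of molecule A comes with the motion. The scale is gas-phase electronic energy, from the first minimum. The path requires a climb of 9.7 kcal/mol to the saddle point for molecule A. One starting conformer of each molecule was followed. Counted from the start, the final form of molecule A is 2.7 kcal/mol higher. OrbMol v2 approximates ωB97M-V with def2-TZVPD.

The second structure follows the same order, with its torsions first. The side of O9 of molecule B is held by C12 at the start and by C10 at the end. The dihedral angle O9-C8-N7-C10 of molecule B is about -175° at the start, 57° in the transition structure and about -5° at the end. At the saddle point the torsion angle O9-C8-N7-C12 of molecule B comes to -66°; it is about -20° at the start and about 180° at the end. At the transition state C12 and C10 of molecule B straddle the carbonyl plane and lean toward O9. C8-N7 of molecule B reads 1.44 Å at the transition state, against 1.37 Å at the start and 1.36 Å at the end. The sum of the three bond angles at N7 of molecule B reads about 330° in the transition structure, against 355° at the start and 360° at the end. At the saddle point C8-C11 of molecule B comes to 1.51 Å; it is 1.52 Å at the start and 1.52 Å at the end. C8-O9 of molecule B reads 1.20 Å in the transition structure, against 1.22 Å at the start and 1.22 Å at the end. The energy profile contains a climb of 15.5 kcal/mol to the saddle point for molecule B and a barrier of 12.4 kcal/mol for the way back of molecule B. The end of molecule B lies 3.1 kcal/mol above the start.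

From molecule A to molecule B the barrier goes up by 5.8 kcal/mol. The answer closes with two conditions on that figure. The molecules differ in more than the groups beside the axis. The second condition concerns the paths. A single saddle point was located for each molecule, and others may exist.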